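How high is the barrier when a cobalt hydride hands its hydrogen to a side-on vinyl group? The drawing gives the step: `[CoH:1]<-1(<-[C-:2]#[O+])(<-[P:4](C)(C)C)(<-[CH:6](=[CH2:5]1)c1c(-c2cnc(nc2C2CC2)N)ccnc1)<-[C-]#[O+]>>[Co:1](<-[P:4](C)(C)C)(<-[C-]#[O+])(<-[C-:2]#[O+])[C@H:6]([CH3:5])c1cnccc1-c1c(nc(N)nc1)C1CC1`. Arrows in the drawing mark atoms through which ligands lend electrons to the metal, and neighbouring carbons with arrows are held side-on as one unit. The step is an insertion of an alkene into a cobalt-hydrogen bond that gives the branched alkyl. At the start Co1 holds trimethylphosphine and two carbon monoxide ligands, and the vinyl carbon C6 bears a pyridine ring that holds an aminopyrimidine with a cyclopropyl group. A neural network potential named OrbMol v2 produced both geometries and energies; OrbMol v2 imitates ωB97M-V/def2-TZVPD, and a small network taught at that level on like steps corrected geometries and energies alike. All three points were treated with paired spins, as a singlet.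

The forecaster saw the drawing, the kind of step, the method and a note on the starting form, and no number. The forecaster read the start as a crowded five-coordinate hydride whose alkene had to turn about its axis before C5 could reach H1, and it judged that this turn would spend part of the back-donation from the metal, for which the carbonyls already competed. It expected a four-centre saddle point reached after rotation. It reasoned that a spherical hydrogen orbital migrates with little directional penalty, and it therefore expected a modest barrier, with the phosphine adding some crowding but also enriching the hydride. It judged that the four-coordinate alkyl would lose the hold of the alkene on the metal, yet it expected the new carbon-hydrogen bond, the benzylic C6 and a side-on or agostic contact to repay much of that loss, leaving the step slightly uphill. It also expected Co1-H1 to stretch only modestly at the transition state and C5-H1 to remain long, as in an early-to-middle transfer.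

Counting starts at the starting minimum, with gas-phase electronic energy. The calculation finds an activation barrier of 11.6 kcal/mol. The barrier comes from a single starting conformer. For the barrier the guess was 12.0 kcal/mol, 0.4 kcal/mol too high. Electronic energies hold no zero-point energy, while a hydrogen moves in this step. The second minimum sits 2.3 kcal/mol above the first, and the second minimum faces a return barrier of 9.3 kcal/mol. The guess for the end minus the start, 2.0 kcal/mol, turned out 0.3 kcal/mol too low.

C5-H1 forms, and Co1-H1 and Co1-C5 pass into an agostic contact. C5-H1 is 1.61 Å in the transition structure and 1.17 Å at the end. The forecast of 1.70 Å for C5-H1 at the saddle point was 0.09 Å too long. Co1-H1 measures 1.49 Å at the saddle point, against 1.47 Å at the start and 1.74 Å at the end. The guess of 1.50 Å for Co1-H1 at the transition state proved 0.01 Å too long. Co1-C5 goes from 2.04 Å through 2.09 Å at the saddle point to 2.19 Å. C6-C5 comes to 1.41 Å in the transition state, against 1.40 Å at the start and 1.50 Å at the end. Co1-C6 is 2.06 Å at the saddle point and 1.97 Å at the end. The angle C6-Co1-H1 measures 86° in the transition structure. Co1-P4 moves from 2.17 Å through 2.20 Å in the transition structure to 2.22 Å. The alkene starts turned across the bond from Co1 to H1 and has not fully lined up at the transition state. At the start P4 stands beside H1 on Co1, and at the end it still stands beside H1. The drawn alkyl has C6 on cobalt and a methyl group at C6. At the end H1 and C5 are held by Co1 in an agostic contact that is not drawn.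

This is a single step of the cycle, from a complex taken as formed. Forms with the ligands rearranged were not computed, and no other reactive group of the molecule was tested. Which carbon ends on cobalt was set by the drawing and not found by the calculation.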